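One group is all we change on the board. In `C[Si-](C)[SH+]CCc1cc(F)cc(F)c1` a 3,5-difluorophenyl ring ends the two-carbon chain on sulfur, and in `C[Si-](C)[SH+]CCC1CCC1` a cyclobutyl ring stands in that place. Let us write out the step for the 3,5-difluorophenyl member: `C[Si-:7](C)[S@@H+:4]CCc1cc(F)cc(F)c1>>C[SiH:7](C)[S:4]CCc1cc(F)cc(F)c1`. Now the cyclobutyl member, drawn the same way: `C[Si-:7](C)[S@H+:4]CCC1CCC1>>C[SiH:7](C)[S:4]CCC1CCC1`. We read the same event in both drawings. H4 starts on S4 and ends on Si7, so Si7-H4 forms and S4-H4 breaks. On the left Si7 carries a formal minus and S4 a formal plus, and on the right both are neutral. The changed group sits on neither reacting atom and next to neither: it stands on the second carbon counted from S4, with two methylene units between it and S4.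

We put two questions to the board. Does a change at that distance reach the barrier? And does it reach the atoms that pass H4 across?

We begin with the energies, and our convention for them: here the level is ωB97M-V/def2-TZVP//B3LYP-D3(BJ)/def2-SVP in the gas phase, energies are told in electronic energy and a barrier is measured from the reactant at its lowest located minimum, save where something else is named. For the barrier, going from the 3,5-difluorophenyl member to the cyclobutyl member lowers the barrier in electronic energy above the reactant at its lowest located minimum at ωB97M-V/def2-TZVP//B3LYP-D3(BJ)/def2-SVP in the gas phase by 1.1 kcal/mol, from 13.6 kcal/mol to 12.5 kcal/mol.

Let us look at each transition state in turn, and fix our terms: by bond order is meant the Wiberg bond order in the IAO basis, by charge the IAO charge, at B3LYP-D3(BJ)/def2-SVP. The changed group hangs on the sulfur side of the step. The bond to ask about next is S4-H4, and then its partner Si7-H4. How do the two stand against each other? At the transition state of the 3,5-difluorophenyl member, Si7-H4 and S4-H4 are about equally far along, and Si7-H4 and S4-H4 are about equally far along at the transition state of the cyclobutyl member. How far has the pair come in each member? On average the two forming and breaking bonds stand at 60% of their change in bond order at the transition state of the 3,5-difluorophenyl member. For the cyclobutyl member, on average the two forming and breaking bonds stand at 55% of their change in bond order at the transition state of the cyclobutyl member. Along the path as a whole, the transition state is central in both members. What of H4 itself, and the evenness of the two bonds? The two members are about the same in the charge on H4 and the synchronicity, all at the transition state.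

Now the heavy atoms, beginning with S4, the reacting atom on the side of the changed group. The charge on S4 at the transition state of the 3,5-difluorophenyl member, -0.11 e, is more negative than that at the transition state of the cyclobutyl member, -0.08 e. Across the hydrogen, the charge on Si7 at the transition state of the cyclobutyl member, 0.51 e, is more negative than that at the transition state of the 3,5-difluorophenyl member, 0.55 e.

Where does the step end? The reaction energy in electronic energy between the reactant and the product, each at its lowest located minimum at ωB97M-V/def2-TZVP//B3LYP-D3(BJ)/def2-SVP in the gas phase for the 3,5-difluorophenyl member, -56.2 kcal/mol, and that for the cyclobutyl member, -55.3 kcal/mol, are about the same.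

We close on the barriers once more, and each of us can weigh this beside the gap we began with: the barrier in electronic energy above the reactant at its lowest located minimum at B3LYP-D3(BJ)/def2-SVP in the gas phase for the 3,5-difluorophenyl member, 8.4 kcal/mol, and that for the cyclobutyl member, 9.1 kcal/mol, are about the same.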